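Question: for the rearrangement of `C=CCOC(=C)c1ccco1` to `C=CCCC(=O)c1ccco1` through a boat-shaped saddle point, how high is the barrier, how long are the two critical bonds there, and where along the path does the saddle point lie?

The forecaster could see the two drawn structures, the list of bonds that change, and the level and medium of the calculation. It could see no energy, no length and no bond order. The labelled reaction is `c1coc([C:6]([O:7][CH2:1][CH:5]=[CH2:9])=[CH2:3])c1>>c1coc([C:6](=[O:7])[CH2:3][CH2:9][CH:5]=[CH2:1])c1`. Read off the drawing, the reactant has an oxygen atom, O7, joined on one side to the methylene carbon C1 of an allyl group and on the other to C6, which carries a furan ring and a terminal methylene group, C3. In the product C3-C9 forms. O7-C1 breaks. C6-O7 rises to a double bond, and C3-C6 drops to a single bond. Within the allyl part C1-C5 rises to a double bond, and C5-C9 drops to a single bond. The reacting atoms C3, C6, O7, C1, C5 and C9 form a ring of six atoms at the transition state, and its shape is a boat.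

From these structures the forecaster reasoned as follows. It thought that the boat arrangement would suffer from eclipsing and from repulsion between the two flanking pi fragments, so that its barrier should lie above that of the alternative puckering. The forecaster argued that the furan ring on C6 would be conjugated with the carbon-oxygen double bond being created, and that this should take something off the barrier of the unsubstituted parent. The barrier was guessed by starting from that parent's boat path and subtracting the expected help of the furan ring. For the geometry the forecaster mistakenly supposed that the furan ring could spread charge gathering on the oxygen-bearing fragment (the ring sits on the middle carbon, C6, and cannot take up charge from O7 or C3 by resonance), and reasoned from this that the breaking bond should be stretched while the forming bond would still be long. It expected both distances to stand away from their bonded values. The forecaster judged that the bond orders would be about midway through their change, so that the transition state should be central.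

Now the answer, beginning with the geometry. For reference, the breaking bond starts from an O7-C1 distance of 1.42 Å at the reactant end of the path, and the new bond ends at a C3-C9 distance of 1.54 Å at the product end of the path. The optimised saddle point has a C3-C9 distance of 2.40 Å at the transition state. The forecast of 2.30 Å for C3-C9 came out 0.10 Å too short, which counts as a hit. The carbon-oxygen bond that is given up shows an O7-C1 distance of 1.94 Å. On this second length, the forecast of 1.95 Å for O7-C1 came out 0.01 Å too long, which counts as a hit.

Next, how far has each bond come? A convention is needed: charges are IAO charges and bond orders are Wiberg bond orders in the IAO basis, at B3LYP-D3(BJ)/def2-SVP. In the calculation, C3-C9 has made 30% of its change in bond order at the transition state, and O7-C1 has made 55% of its change in bond order. Over both bonds, the two forming and breaking bonds have made 43% of their change in bond order on average. The four bonds that only change their order can be read alongside. The oxygen-bearing part has a bond order of 1.33 for C6-O7 and a bond order of 1.46 for C3-C6. The allyl part has a bond order of 1.39 for C1-C5 and a bond order of 1.55 for C5-C9. As to the place of the saddle point on the path, the blind forecast that the transition state would be central holds: the saddle point is central.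

Last, the energy. The convention is this: barriers are counted from the minimum at the reactant end of the path; unless something else is named they are given in electronic energy, in the gas phase, at PBE0-D3(BJ)/def2-TZVP//B3LYP-D3(BJ)/def2-SVP. The two ends of the path are separated by a reaction energy of -20.8 kcal/mol in electronic energy between the minima at the two ends of the path at PBE0-D3(BJ)/def2-TZVP//B3LYP-D3(BJ)/def2-SVP in the gas phase. The climb to the boat saddle point comes out as a barrier of 28.8 kcal/mol in electronic energy above the minimum at the reactant end of the path at PBE0-D3(BJ)/def2-TZVP//B3LYP-D3(BJ)/def2-SVP in the gas phase. The blind forecast of 30.0 kcal/mol for the barrier in electronic energy above the minimum at the reactant end of the path at PBE0-D3(BJ)/def2-TZVP//B3LYP-D3(BJ)/def2-SVP in the gas phase came out 1.2 kcal/mol too high, which counts as a hit.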